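Take `CC[C:6]#[N+:1][CH2-:8].C[C:2](C)=[CH:9]CC#N>>CC[C:6]1=[N:1][CH2:8][C:2](C)(C)[C@H:9]1CC#N`: the bonds to make here are C6-C9 and C8-C2, C6-N1 drops from a triple to a double bond, and in the alkene C9-C2 drops to a single bond. Nothing is cut outright. That is one way of joining the two molecules. The same pair can also meet as `CC[C:6]#[N+:1][CH2-:8].C[C:2](C)=[CH:9]CC#N>>CC[C:6]1=[N:1][CH2:8][C@H:9](CC#N)[C:2]1(C)C`, where C6-C2 and C8-C9 form, C6-N1 drops to a double bond and C2-C9 drops to a single bond.

Look at what each end carries. In `CC[C:6]#[N+:1][CH2-:8]`, C8 is a methylene end with a formal negative charge, C6 carries the ethyl group, and N1 stands between them with a formal positive charge. In the alkene `C[C:2](C)=[CH:9]CC#N`, C2 carries two methyl groups, while C9 carries one hydrogen and the arm that ends in the cyano group.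

The fork is a question of which end meets which. If C2 bonds to C8, the carbon with the methyl groups meets the unsubstituted carbon, and the product is `CC[C:6]1=[N:1][CH2:8][C:2](C)(C)[C@H:9]1CC#N`. If C2 bonds to C6, it meets the substituted carbon, and the product is `CCC1=NC[C@H](CC#N)C1(C)C`. Either way a five-membered ring closes, holding one nitrogen and one carbon-nitrogen double bond. As a chemist who has to tell these two rings apart, I want to know whether the two pairings differ at all on the way there.

For what comes next, bond orders are Wiberg bond orders in the IAO basis and charges are IAO charges, at B3LYP-D3(BJ)/def2-SVP. Three things are open. How do the two new bonds of each path stand against one another at the transition state? How high is each barrier? And what differs between the two transition states?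

Start with the path that makes C6-C9 and C8-C2. Here, C6-C9 has covered 24% of the way to its product bond order at the transition state of the methyl-bearing carbon at unsubstituted carbon path, and C8-C2 has covered 26% of the way to its product bond order. Set against each other, C8-C2 and C6-C9 are about equally far along at the transition state of the methyl-bearing carbon at unsubstituted carbon path.

The other path makes C6-C2 and C8-C9. There, C6-C2 has covered 26% of the way to its product bond order at the transition state of the methyl-bearing carbon at substituted carbon path, and C8-C9 has covered 24% of the way to its product bond order. Here too, C6-C2 and C8-C9 are about equally far along at the transition state of the methyl-bearing carbon at substituted carbon path. And where do these transition states stand between the two sides of the reaction? The transition state is early in both paths.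

Now the heights. What follows is electronic energy at ωB97M-V/def2-TZVP on geometries from B3LYP-D3(BJ)/def2-SVP in the gas phase, with each barrier counted from the separated molecules, wherever nothing else is named. Side by side, the barrier in electronic energy above the separated molecules at ωB97M-V/def2-TZVP//B3LYP-D3(BJ)/def2-SVP in the gas phase on the methyl-bearing carbon at unsubstituted carbon path, 6.6 kcal/mol, and that on the methyl-bearing carbon at substituted carbon path, 6.0 kcal/mol, are about the same. Put as a gap, the barrier in electronic energy above the separated molecules at ωB97M-V/def2-TZVP//B3LYP-D3(BJ)/def2-SVP in the gas phase of the methyl-bearing carbon at substituted carbon path and that of the methyl-bearing carbon at unsubstituted carbon path lie 0.6 kcal/mol apart, which counts as about the same. On the choice between the two rings, the methyl-bearing carbon at substituted carbon path and the methyl-bearing carbon at unsubstituted carbon path lie too close to name a winner.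

What, then, sets the two transition states apart? At the end that came from the first molecule, the two paths are about the same in the charge on C6 and the charge on C8, all at the transition state. The alkene carbons are the next place to look. The pairing of C2 with C8 shows a charge of -0.18 e on C9 at the transition state of the methyl-bearing carbon at unsubstituted carbon path and a charge of 0.00 e on C2. The pairing of C2 with C6 shows a charge of -0.20 e on C9 at the transition state of the methyl-bearing carbon at substituted carbon path and a charge of 0.03 e on C2.

Each path ends in its own ring, and for these two products, the reaction energy in electronic energy between the separate, relaxed molecules of the two sides at ωB97M-V/def2-TZVP//B3LYP-D3(BJ)/def2-SVP in the gas phase on the methyl-bearing carbon at unsubstituted carbon path, -77.4 kcal/mol, and that on the methyl-bearing carbon at substituted carbon path, -78.1 kcal/mol, are about the same. One last pair of barriers belongs beside the earlier pair: the barrier in electronic energy above the separated molecules at B3LYP-D3(BJ)/def2-SVP in the gas phase on the methyl-bearing carbon at unsubstituted carbon path, 3.2 kcal/mol, and that on the methyl-bearing carbon at substituted carbon path, 2.9 kcal/mol, are about the same.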